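`CS(=O)(=O)[N:6]=[N+:2]=[N-:9].c1coc([C:4]#[CH:1])c1`

Bonds to make here: N6-C1 and N9-C4, in `CS(=O)(=O)[N:6]=[N+:2]=[N-:9].c1coc([C:4]#[CH:1])c1>>CS(=O)(=O)[n:6]1[n:2][n:9][c:4](-c2ccco2)[cH:1]1`. Nothing is drawn as breaking. N6 is the nitrogen carrying the methylsulfonyl group, N2 is the middle atom of the three-nitrogen chain, and N9 is its terminal atom. On the alkyne, C1 is the end that carries hydrogen and C4 is the carbon that carries the furan ring. So N6 joins the hydrogen-bearing carbon, N9 joins the furan-bearing carbon, and a five-membered ring closes through N6, N2, N9, C4 and C1, with the sulfonyl group on N6 and the furan ring on C4.

The step drawn here, read from left to right, is a 1,3-dipolar cycloaddition of an azide to an alkyne.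

Note for later: the saddle point and the minima on both sides were optimised at B3LYP-D3(BJ)/def2-SVP in the gas phase. Every other level below is a single point on those geometries. Open questions: how high is the barrier at each level, how much energy does the step release at each level, and how far does each number lie from the one at the level of the optimisation?

Unless the sentence names something else, read every energy as electronic energy at B3LYP-D3(BJ)/def2-SVP in the gas phase and every barrier as measured from the separated molecules. Barrier first, and my starting number from the calculation is a barrier of 13.1 kcal/mol at B3LYP-D3(BJ)/def2-SVP in the gas phase, in electronic energy, above the separated molecules. Keeping the same functional and changing the basis set on those geometries yields a barrier of 17.0 kcal/mol at B3LYP-D3(BJ)/def2-TZVP//B3LYP-D3(BJ)/def2-SVP in the gas phase, in electronic energy, above the separated molecules. Now a change of functional on that basis set: the calculation arrives at a barrier of 21.6 kcal/mol at M06-2X/def2-TZVP//B3LYP-D3(BJ)/def2-SVP in the gas phase, in electronic energy, above the separated molecules. The next functional on my list yields a barrier of 19.0 kcal/mol at ωB97M-V/def2-TZVP//B3LYP-D3(BJ)/def2-SVP in the gas phase, in electronic energy, above the separated molecules. The final level on my list comes out as a barrier of 21.6 kcal/mol at ωB97X-D/def2-TZVP//B3LYP-D3(BJ)/def2-SVP in the gas phase, in electronic energy, above the separated molecules.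

Now the other end of the path, the closed ring against the two starting molecules. The optimisation level itself gives a -69.1 kcal/mol reaction energy at B3LYP-D3(BJ)/def2-SVP in the gas phase, in electronic energy, between the separate, relaxed molecules of the two sides. Changing the basis set, I get a -60.2 kcal/mol reaction energy at B3LYP-D3(BJ)/def2-TZVP//B3LYP-D3(BJ)/def2-SVP in the gas phase, in electronic energy, between the separate, relaxed molecules of the two sides. The next level on the list gives a -64.3 kcal/mol reaction energy at M06-2X/def2-TZVP//B3LYP-D3(BJ)/def2-SVP in the gas phase, in electronic energy, between the separate, relaxed molecules of the two sides. After that comes a -67.7 kcal/mol reaction energy at ωB97M-V/def2-TZVP//B3LYP-D3(BJ)/def2-SVP in the gas phase, in electronic energy, between the separate, relaxed molecules of the two sides. The list closes with a -66.7 kcal/mol reaction energy at ωB97X-D/def2-TZVP//B3LYP-D3(BJ)/def2-SVP in the gas phase, in electronic energy, between the separate, relaxed molecules of the two sides.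

Back to the saddle point, for the last open question, taking the levels in the same order. Basis set change: with B3LYP-D3(BJ)/def2-SVP as the reference, B3LYP-D3(BJ)/def2-TZVP//B3LYP-D3(BJ)/def2-SVP gives a barrier, counted from the separated molecules, that is 3.9 kcal/mol higher, in electronic energy in the gas phase. Then the change of functional, where with B3LYP-D3(BJ)/def2-SVP as the reference, M06-2X/def2-TZVP//B3LYP-D3(BJ)/def2-SVP gives a barrier, counted from the separated molecules, that is 8.5 kcal/mol higher, in electronic energy in the gas phase. On to the next entry, for which with B3LYP-D3(BJ)/def2-SVP as the reference, ωB97M-V/def2-TZVP//B3LYP-D3(BJ)/def2-SVP gives a barrier, counted from the separated molecules, that is 5.9 kcal/mol higher, in electronic energy in the gas phase. And for the final entry, with B3LYP-D3(BJ)/def2-SVP as the reference, ωB97X-D/def2-TZVP//B3LYP-D3(BJ)/def2-SVP gives a barrier, counted from the separated molecules, that is 8.5 kcal/mol higher, in electronic energy in the gas phase.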